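`O=c1o[cH:6][cH:9][cH:3][c:7]1C(F)(F)F.O=[N+]([O-])c1ccc([C:2]#[CH:5])cc1>>O=C1O[C@H:6]2[CH:9]=[CH:3][C@:7]1(C(F)(F)F)[C:2](c1ccc([N+](=O)[O-])cc1)=[CH:5]2`

`O=c1o[cH:6][cH:9][cH:3][c:7]1C(F)(F)F.[CH:2]#[CH:5]>>O=C1O[C@H:6]2[CH:9]=[CH:3][C@:7]1(C(F)(F)F)[CH:2]=[CH:5]2`

Read from left to right, both reactions drawn here are of one class: each is a Diels-Alder reaction of a 2-pyrone with an alkyne.

The single change between the two structures stands on C2 of the alkyne: the 4-nitrophenyl member bears a 4-nitrophenyl group there, the hydrogen member a hydrogen atom. C2 is itself a reacting atom, one that gains a bond, and the changed group sits directly on it. In the 4-nitrophenyl member the benzene ring is joined to C2 through one ring carbon, and the nitro group stands further off, on the ring carbon opposite that attachment. The other alkyne end, C5, carries a hydrogen atom in both members. The partner is the same in both: a pyrone, a six-membered ring holding one ring oxygen and a carbonyl group. Going round from the ring oxygen, the atoms are C6, C9, C3 and C7, and C7, bonded to the carbonyl carbon, bears a trifluoromethyl group. In both reactions two bonds form, C7-C2 and C6-C5, and no bond breaks as drawn. C2-C5 goes from a triple to a double bond, C7-C3 and C9-C6 each drop to a single bond, and C3-C9 rises to a double bond. Each product is a bicyclic lactone with C6 and C7 as bridgeheads, linked by three two-atom bridges: the lactone unit, C3-C9 and C2-C5.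

No lower barrier is named where the two lie within 1.0 kcal/mol; each structure is the one optimised in the gas phase, and the solvent model is laid on it by a single point; the two barriers have one kind of zero: the separated molecules; all barriers here are electronic energies from one level, B3LYP-D3(BJ)/def2-SVP.

The barriers in the gas phase are 15.3 kcal/mol for the 4-nitrophenyl member and 17.9 kcal/mol for the hydrogen member; between the two lies a gap of 2.6 kcal/mol, the 4-nitrophenyl member being the lower.

The 4-nitrophenyl member comes to a barrier of 15.6 kcal/mol in a conductor-like polarizable continuum model of toluene, the hydrogen member to one of 18.8 kcal/mol, a gap of 3.2 kcal/mol with the 4-nitrophenyl member as the lower.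

Between the gas phase and the conductor-like model of toluene the two barriers move by +0.3 kcal/mol (the 4-nitrophenyl member) and +0.9 kcal/mol (the hydrogen member): the gap (the hydrogen member's barrier less the 4-nitrophenyl member's) goes from +2.6 kcal/mol to +3.2 kcal/mol and so moves by 0.6 kcal/mol.

Over 533 counted pairs, made of 315 reactions of this class, barriers move by 0.7 kcal/mol in the median, gaps by 0.2 kcal/mol, each taken without its sign; in eight of ten pairs the gap moves by 0.5 kcal/mol at most; where the gap is called in the gas phase, in 344 pairs, the order holds in the conductor-like model of toluene in 320, turns in none and is too close to call in 24; this pair is one of those counted.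

When a further pair of the class is taken up, take the gap in the gas phase as the estimate of the gap in the conductor-like model of toluene, usually to within 0.5 kcal/mol; a barrier by itself moves by 0.7 kcal/mol in the median, at least twice as far as a gap (0.2 kcal/mol); these numbers leave aside how near the continuum model comes to the truth.

The gap of this pair moves by 0.6 kcal/mol, which lies beyond the 0.5 kcal/mol of eight in ten; the pair's order holds: the 4-nitrophenyl member has the lower barrier in the gas phase and in the conductor-like model of toluene.

How often such an estimate holds was counted on some computed cases of the class; for further cases it may hold less often.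

On the same geometries the more reliable ωB97M-V/def2-TZVP gives gas-phase barriers of 23.6 kcal/mol for the 4-nitrophenyl member and 22.2 kcal/mol for the hydrogen member. By those values the hydrogen member has the lower barrier, the reverse of the order found above. In toluene, by the same solvent shifts as above, they become 23.9 kcal/mol for the 4-nitrophenyl member and 23.1 kcal/mol for the hydrogen member, so there the two barriers are too close to rank.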